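`C[C:2]([CH3:4])=[C:5](C)[C:1](c1ccc(C#N)cc1)=[O:3]>>C[C:2](=[CH2:4])/[C:5](C)=[C:1](/c1ccc(C#N)cc1)[OH:3]`

`C[C:2]([CH3:4])=[C:5](C)[C:1](C1CC1)=[O:3]>>C[C:2](=[CH2:4])/[C:5](C)=[C:1](/C1CC1)[OH:3]`

One class holds both reactions shown: taken from left to right as drawn, either one is a [1,5] sigmatropic shift of hydrogen from a methyl group, cis to the carbonyl group, to the oxygen of an enone or enal, giving a dienol.

Single change between the two structures: the group on C1, a 4-cyanophenyl group in the 4-cyanophenyl member and a cyclopropyl group in the cyclopropyl member.

Left-hand side, each member: an enone. C1 is the carbonyl carbon with O3 on it, C5 and C2 are the alkene carbons, and C4 is a methyl carbon on C2 that carries H4. Right-hand side, each member: a dienol, with the former H4 on O3 as a hydroxyl group and C4 as a methylene end.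

Bond changes, left to right: H4-O3 forms and H4-C4 breaks. C4-C2 rises to a double bond, and so does C5-C1. C2-C5 drops to a single bond, and so does C1-O3.

Now the position of the varied group. On the left-hand side it stands on C1, the carbonyl carbon, directly on an atom whose bonds change. On the right-hand side it stands on C1 again, here the carbon bearing the hydroxyl group at one end of the diene. Counting off from C1: O3 and C5 are each one bond away, C2 two bonds, C4 three bonds.

Reactants and products keep the structures optimised at B3LYP-D3(BJ)/def2-SVP, at whichever level their energy is computed; the reaction energies compared are electronic ones, for the gas phase; one definition serves both members: right-hand side less left-hand side, taken between the reactant and the product, each at its lowest located minimum; two reaction energies within 1.0 kcal/mol of each other are too close to call; otherwise the more negative one is named as the lower.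

The 4-cyanophenyl member has a reaction energy of 10.5 kcal/mol at B3LYP-D3(BJ)/def2-SVP, the cyclopropyl member one of 12.1 kcal/mol; the difference comes to 1.6 kcal/mol, and the lower value belongs to the 4-cyanophenyl member.

The 4-cyanophenyl member's reaction energy at ωB97M-V/def2-TZVP amounts to 10.0 kcal/mol, the cyclopropyl member's to 11.6 kcal/mol; the two differ by 1.6 kcal/mol, with the 4-cyanophenyl member the lower.

Subtracting the 4-cyanophenyl member's reaction energy from the cyclopropyl member's gives the energy of a formal exchange: the cyclopropyl member's reaction forwards, the 4-cyanophenyl member's backwards.

Putting ωB97M-V/def2-TZVP in place of B3LYP-D3(BJ)/def2-SVP shifts the 4-cyanophenyl member's reaction energy by -0.5 kcal/mol and the cyclopropyl member's by -0.5 kcal/mol: the difference stays at +1.6 kcal/mol, the same to the tenth.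

From 120 reactions of this class 148 pairs were formed and counted: the median shift of a reaction energy is 0.8 kcal/mol in size, the median change of a difference 0.6 kcal/mol; eight in ten differences change by 1.2 kcal/mol or less; a lower member can be named at B3LYP-D3(BJ)/def2-SVP in 89 pairs: at ωB97M-V/def2-TZVP the same member is lower in 65, the other in 1, and the call is too close in 23; this pair was itself counted for the class.

For one more pair from the class, no correction is applied: the difference at B3LYP-D3(BJ)/def2-SVP is taken over at ωB97M-V/def2-TZVP, and eight times out of ten that misses by 1.2 kcal/mol or less; of the 89 ranked pairs the ranking survives in 65; a difference changes by 0.6 kcal/mol in the median, a reaction energy on its own shifts by 0.8 kcal/mol: more, though not twice as much; the 1.2 kcal/mol reflects how the differences scatter, not how accurate either level is.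

The rule holds exactly here: the difference is the same to the tenth at both settings; the 4-cyanophenyl member stays the lower member, at B3LYP-D3(BJ)/def2-SVP and at ωB97M-V/def2-TZVP.

How often such an estimate holds was counted on some computed cases of the class; for further cases it may hold less often.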